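Which bonds change in this step, and how high is its barrier?

Begin with the groups that sit on the reacting atoms, as drawn: `C/[CH:1]=[CH:8]/[CH2:2][SiH2:3]c1ccccc1F>>C[C@H:1]([CH:8]=[CH2:2])[SiH2:3]c1ccccc1F`. As drawn, from left to right, this step is a 1,3-silyl shift of an allylsilane.

Take the reactant from its left end. A methyl group sits on C1, and C1 also carries one hydrogen. C1 is joined by the double bond to C8, which carries one hydrogen and no other group. The methyl group on C1 and the methylene carbon C2 stand trans across that double bond. C2 carries two hydrogens and links C8 to the silicon atom, Si3. Si3 has two hydrogens of its own and an aryl group: a phenyl ring with a fluorine on the ring carbon next to the one bonded to Si3. The other ring carbons carry hydrogens.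

Four atoms take part in the bond changes: C1, C8, C2 and Si3. The methyl group stays on C1, and the drawing shows the same aryl group and the same two hydrogens on Si3 on both sides of the arrow. Now go bond by bond. The Si3-C2 bond breaks, and the new bond Si3-C1 forms. The C8-C1 bond drops to a single bond, and the C2-C8 bond rises to a double bond.

In the product, C1 is a stereocentre as drawn, bearing the methyl group, one hydrogen, Si3 and C8, and C2 is the methylene end of a new vinyl group.

Barriers from the reactant at its lowest located minimum, in electronic energy, in the gas phase, on geometries optimised at B3LYP-D3(BJ)/def2-SVP. From B3LYP/def2-SVP to B3LYP-D3(BJ)/def2-SVP this step's barrier goes from 52.2 kcal/mol to 52.3 kcal/mol: by +0.1 kcal/mol. That move has a median of -1.6 kcal/mol in its class (138 steps computed alike) and runs from -2.6 kcal/mol to -0.4 kcal/mol in eight of ten: this step lies over the upper end of that span. For a next step of this class computed alike: add the class's median to the barrier at B3LYP/def2-SVP and allow for 1.2 kcal/mol: in eight of ten or more of these steps the sum lay that near the barrier at B3LYP-D3(BJ)/def2-SVP. For this step the sum did not come within the allowance: 50.6 kcal/mol, 1.7 kcal/mol from its barrier at B3LYP-D3(BJ)/def2-SVP; without the median added the miss is 0.1 kcal/mol; this step is itself among the 138 steps counted.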